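The question is which bonds change in `[CH:1]#[N+:9][O-:7].C=CC(=O)OC[CH:3]=[CH2:8]>>C=CC(=O)OC[C@@H:3]1[CH:1]=[N:9][O:7][CH2:8]1`, and how high the barrier of this step stands.

The ring of atoms in which the bonds change has five members at the saddle point: C1, N9 and O7 from one partner, C3 and C8 from the other. The partner `[CH:1]#[N+:9][O-:7]` is a nitrile oxide, a short chain with a hydrogen on C1, a triple bond from C1 to N9, a formal plus charge on N9 and a formal minus charge on O7. C1 and O7 are the two ends of this chain. The other partner, `C=CC(=O)OC[CH:3]=[CH2:8]`, carries two carbon-carbon double bonds. One belongs to the acrylate part, bears no labels and stands unchanged in the product. The other is the allyl double bond C3-C8, where C8 is the terminal methylene end and C3 bears the methylene group linked to the ester oxygen.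

The ends of the chain meet the ends of the allyl double bond: C1 joins C3, and O7 joins C8. The product `C=CC(=O)OC[C@@H:3]1[CH:1]=[N:9][O:7][CH2:8]1` shows the outcome. Its five-membered ring runs from C3 to C1, on to N9 and O7, then to C8 and back to C3. O7 now stands on the terminal carbon and C1 on the substituted one. C1 keeps its hydrogen and is now the ring carbon of a carbon-nitrogen double bond. The ester side chain hangs on C3, which is a stereocentre in the product as drawn. The formal charges of N9 and O7 are absent from the drawn product. Both new bonds belong to this one step.

No structure was relaxed in a solvent: each number there rests on single points at the gas-phase geometries and is set against the gas phase; energies are electronic, at B3LYP-D3(BJ)/def2-SVP, the barrier counted from the complex of the two partners; 0.5 kcal/mol or less counts as about the same.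

For this step the calculation gives a barrier of 18.2 kcal/mol in the gas phase.

In acetonitrile the conductor-like model lowers the barrier by 0.6 kcal/mol and SMD lowers it by 1.7 kcal/mol.

In toluene the conductor-like model lowers the barrier by 0.3 kcal/mol and SMD lowers it by 0.9 kcal/mol: the first counts as about the same as in the gas phase.

In the conductor-like model the barrier comes out about the same in acetonitrile and in toluene: 0.3 kcal/mol apart.

The charges are IAO charges.

The labelled atoms are C1, N9 and O7 of the nitrile oxide and C3 and C8 of the allyl double bond; at them C1-C3 and O7-C8 form, C1-N9 drops to a double bond, C3-C8 drops to a single bond, and N9-O7 is drawn single on both sides.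

At the transition state the labelled atoms bear 0.23 e less charge, signs aside, than at the reactant end of the path.

Take 100 steps computed alike whose labelled atoms bear over 0.10 e less charge, signs aside, at the transition state: acetonitrile in the conductor-like model lowers the barrier in 31 of them, leaves it about the same in 35 and raises it in 34; this step is among the 31 with the lower barrier; in SMD acetonitrile lowers this step's barrier.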